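`N#CC[C:3](CC#N)=[S+:9][O-:4].FC(F)(F)[C:7]#[C:5]C(F)(F)F`

The bonds to be made are C3-C7 and O4-C5, in the reaction as drawn: `N#CC[C:3](CC#N)=[S+:9][O-:4].FC(F)(F)[C:7]#[C:5]C(F)(F)F>>N#CC[C:3]1(CC#N)[S:9][O:4][C:5](C(F)(F)F)=[C:7]1C(F)(F)F`

The step drawn here, read from left to right, is a 1,3-dipolar cycloaddition of a sulfine (a thiocarbonyl oxide) to an alkyne.

Read the left side atom by atom. C3 carries two cyanomethyl groups and is joined to S9 by a double bond. S9 holds a formal positive charge and O4, bound to S9, a formal negative charge. In the other molecule, C5 and C7 are the two carbons of the triple bond, and each of them carries a trifluoromethyl group. Both ends of that triple bond bear the same group.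

Now read the right side. No bond drawn on the left is gone entirely. C3-S9 drops to a single bond. C7-C5, a triple bond on the left, is a double bond on the right. S9 and O4 are joined on both sides as drawn, and the formal charges are gone. C3 now holds four single bonds: to S9, to C7 and to its two cyanomethyl groups. O4 is bound to S9 and C5. The cyano groups and the trifluoromethyl groups stand unchanged on both sides. The drawn product holds a five-membered ring, running through C3, S9, O4, C5 and C7.

That leaves several questions open. Does the path stop anywhere between its two ends? Where on the path does the transition state lie? How high is it? And do the two new bonds change together or one after the other?

The stop comes first, as it decides how the rest is read. The path has a single stage.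

There is one path to follow, then, and two numbers are needed at each point on it. What follows is electronic energy at B3LYP-D3(BJ)/def2-SVP in the gas phase wherever nothing else is named, with each barrier counted from the complex of the two partners. The bond orders are of Wiberg's kind, in the IAO basis and the charges are IAO charges.

Two gaps are there to watch, the one between C3 and C7 and the one between O4 and C5. 25% into the stretch of the path in which the bonds change, the electronic energy at B3LYP-D3(BJ)/def2-SVP in the gas phase stands at 14.4 kcal/mol above the complex of the two partners; C3-C7 is 2.52 Å long (bond order 0.15), O4-C5 is 2.18 Å long (0.20).

Next comes the saddle point itself. Where does it lie? The transition state comes at 36% of the stretch of the path in which the bonds change. Judged by how far the bond changes have come, the transition state is early.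

How high does the saddle point stand? The climb comes out as a barrier of 15.6 kcal/mol in electronic energy above the complex of the two partners at B3LYP-D3(BJ)/def2-SVP in the gas phase. Beside it stands a barrier of 22.2 kcal/mol in electronic energy above the complex of the two partners at ωB97M-V/def2-TZVP//B3LYP-D3(BJ)/def2-SVP in the gas phase.

At this same saddle point, how do the two new bonds compare? O4-C5 and C3-C7 are about equally far along at the transition state.

And where does each of them reach its midpoint? C3-C7 is half changed at 50% of the stretch of the path in which the bonds change, and O4-C5 is half changed at 49% of that stretch.

Past the saddle point, look again at the same two distances and at the energy that goes with them. 100% into the stretch of the path in which the bonds change, the electronic energy at B3LYP-D3(BJ)/def2-SVP in the gas phase stands at 38.3 kcal/mol below the complex of the two partners; C3-C7 is 1.59 Å long (bond order 0.95), O4-C5 is 1.37 Å long (1.07). At 100% of that stretch the path is not yet at its end: the energy there lies 21.3 kcal/mol above the minimum at the product end of the path. The step as a whole has a -59.6 kcal/mol reaction energy in electronic energy between the minima at the two ends of the path at B3LYP-D3(BJ)/def2-SVP in the gas phase. A basis as small as def2-SVP describes oxidised sulfur poorly. With the geometries unchanged, a better level, ωB97M-V/def2-TZVP, gives this step a reaction energy of -51.8 kcal/mol.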